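On seeing the structures, the forecaster thought of the bare methylene end drawn in `C[CH:1]=[N+:9]=[N-:3].COC[C:8](C)=[CH2:7]>>COC[C@@:8]1(C)[N:3]=[N:9][C@H:1](C)[CH2:7]1`. The step drawn here, read from left to right, is a 1,3-dipolar cycloaddition of a diazo compound to an alkene. Partner A is `C[CH:1]=[N+:9]=[N-:3]`, which bears C1, N3 and N9, and partner B is `[CH2:7]=[C:8](C)COC`, which bears C7 and C8.

The drawing can be read atom by atom. C1 carries a methyl group and one hydrogen, and it is the carbon end of the diazo unit. N9 is the central nitrogen and carries the formal positive charge, while N3 is the outer nitrogen and carries the formal negative charge. C7 is a methylene end. C8 carries a methyl group and a methoxymethyl group, a side chain joined through its oxygen to a further methyl. C1-C7 forms and N3-C8 forms in the same step, so C1, N9, N3, C8 and C7 close into a ring of five atoms in the drawn product. C7-C8 drops to a single bond, and so does C1-N9. The ring keeps a double bond between the two nitrogens, and both C1 and C8 are stereocentres in the product as drawn.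

The forecaster reasoned that C1 would attack as the nucleophilic end of partner A. It judged C7 to be the less substituted and, probably mistakenly, the more electrophilic end of partner B; the methylene end of such an alkene is usually the nucleophilic one. From this it expected C1-C7 to be the shorter new bond at the transition state. It expected N3-C8 to stay longer at a carbon carrying two alkyl groups. The forecaster judged partner B to be a simple alkyl alkene with no activating group. It expected a frontier orbital gap that was not small, and it thought the two groups on C8 would add to the barrier. The forecaster pictured both forming bonds still long at the transition state, with the ring still open and the two pi systems only partly disturbed. It concluded that a reaction giving off a great deal of energy should have an early transition state.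

Now to the calculated structure. The path has a single stage, and the saddle point on it has a single imaginary frequency of 448i cm-1. The optimised geometry there has a C1-C7 distance of 2.24 Å at the transition state, set against a C1-C7 distance of 1.54 Å at the product end of the path. For this carbon-carbon bond, the blind forecast of 2.20 Å for C1-C7 at the transition state turned out 0.04 Å too short, which counts as a hit. The nitrogen-carbon bond comes out with an N3-C8 distance of 2.33 Å, and the finished ring has an N3-C8 distance of 1.50 Å at the product end of the path. The blind forecast of 2.50 Å for N3-C8 at the transition state turned out 0.17 Å too long. The motion across the saddle point can be split between the two bonds as well: of the stretching of the two forming bonds in the imaginary mode, C1-C7 makes up 66%, and of the stretching of the two forming bonds in the imaginary mode, N3-C8 makes up 34%.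

The electrons are the next thing to look at. By bond order is meant the Wiberg bond order in the IAO basis, by charge the IAO charge, at B3LYP-D3(BJ)/def2-SVP. The two new links show C1-C7 with a bond order of 0.34 at the transition state and N3-C8 with a bond order of 0.26. The bonds of the starting molecules show C1-N9 with a bond order of 1.29, C7-C8 with a bond order of 1.57 and N9-N3 with a bond order of 2.27. C1-C7 stands at 35% of its change in bond order, and N3-C8 stands at 27% of its change in bond order. On average the two forming bonds stand at 31% of their change in bond order, with a synchronicity of 0.87 at the transition state. Concerning the look of the saddle point, the blind forecast that the transition state would be early holds: this is an early transition state. Between the two molecules, partner A has given up 0.08 e of charge at the transition state, and partner B has taken up 0.08 e of charge at the transition state.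

The energy side comes next. Energies are given in electronic energy at ωB97M-V/def2-TZVP//B3LYP-D3(BJ)/def2-SVP in the gas phase and a barrier is counted from the separated molecules, unless something else is named. Bending the molecules into shape has a price, and partner A needs 17.8 kcal/mol of electronic energy to distort partner A into its transition-state shape at B3LYP-D3(BJ)/def2-SVP in the gas phase. For the alkene the bill is 7.0 kcal/mol of electronic energy to distort partner B into its transition-state shape at B3LYP-D3(BJ)/def2-SVP in the gas phase. Once the two are in position, they meet with an electronic interaction energy of -13.9 kcal/mol between the two distorted partners at the transition state at B3LYP-D3(BJ)/def2-SVP in the gas phase.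

The orbitals of the two starting molecules can be set out in the same way. Partner A has the HOMO of partner A at -5.7 eV at B3LYP-D3(BJ)/def2-SVP and the LUMO of partner A at -1.2 eV at B3LYP-D3(BJ)/def2-SVP. Partner B has the HOMO of partner B at -7.0 eV at B3LYP-D3(BJ)/def2-SVP and the LUMO of partner B at 0.2 eV at B3LYP-D3(BJ)/def2-SVP. The gap from the HOMO of partner A to the LUMO of partner B at B3LYP-D3(BJ)/def2-SVP, 5.9 eV, and the gap from the HOMO of partner B to the LUMO of partner A at B3LYP-D3(BJ)/def2-SVP, 5.8 eV, are about the same.

Going from the two molecules all the way to the ring, the calculation arrives at a reaction energy that comes to -43.4 kcal/mol between the separate, relaxed molecules of the two sides, in electronic energy at ωB97M-V/def2-TZVP//B3LYP-D3(BJ)/def2-SVP in the gas phase. What remains is the height of the climb to the saddle point. With the saddle point and the minima on both sides kept as optimised at B3LYP-D3(BJ)/def2-SVP, the barrier in electronic energy above the separated molecules in the gas phase comes to 10.8 kcal/mol at B3LYP-D3(BJ)/def2-SVP, 12.1 kcal/mol at PBE0-D3(BJ)/def2-TZVP, 14.3 kcal/mol at ωB97X-D/6-311+G(d,p), 14.0 kcal/mol at ωB97X-D/def2-SVP and 14.4 kcal/mol at ωB97M-V/def2-TZVP. The blind forecast of 18.0 kcal/mol for the barrier in electronic energy above the separated molecules at ωB97M-V/def2-TZVP//B3LYP-D3(BJ)/def2-SVP in the gas phase turned out 3.6 kcal/mol too high.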